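The bonds to make and break, in `CC(=O)/[CH:1]=[N+:2](/C)[O-:4].C[C:3](CC#N)=[CH2:7]>>CC(=O)[C@H:1]1[N:2](C)[O:4][C@@:3](C)(CC#N)[CH2:7]1`: C1-C7 forms and O4-C3 forms. Those are the two new bonds. Nothing drawn breaks outright. C1-N2 drops to a single bond. C7-C3 drops to a single bond.

As drawn, from left to right, this step is a 1,3-dipolar cycloaddition of a nitrone to an alkene.

I read the atoms next. C1 carries the acetyl group and N2 carries a methyl group. N2 has the formal plus charge and O4 the formal minus charge. C3 carries a methyl group and the cyanomethyl group, and C7 is the methylene end. In the drawn product I count the ring: C1, N2, O4, C3, C7. Five atoms, and both formal charges are gone.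

At the saddle point the reacting atoms form a ring of five atoms. The shape is endo, with methyl as the reference group, and the acetyl carbonyl group is s-trans to the reacting C1-N2 double bond. I take that saddle point and the minima on both sides as optimised at B3LYP-D3(BJ)/def2-SVP. Every other level here is a single point on those geometries.

So I have open questions. How high is the barrier at the level of the geometry? What does the reaction energy come to? What do the single points give?

For the numbers, energies are given in electronic energy at B3LYP-D3(BJ)/def2-SVP in the gas phase and a barrier is counted from the separated molecules, unless something else is named. At the geometry's own level, the calculation gives a barrier that comes to 8.8 kcal/mol above the separated molecules, in electronic energy at B3LYP-D3(BJ)/def2-SVP in the gas phase. For the whole step I have a reaction energy of -30.4 kcal/mol between the separate, relaxed molecules of the two sides, in electronic energy at B3LYP-D3(BJ)/def2-SVP in the gas phase.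

Now the first of the single points. This single point yields a barrier that comes to 10.2 kcal/mol above the separated molecules, in electronic energy at M06-2X/6-31G(d)//B3LYP-D3(BJ)/def2-SVP in the gas phase. For the two sides I get a reaction energy of -41.5 kcal/mol between the separate, relaxed molecules of the two sides, in electronic energy at M06-2X/6-31G(d)//B3LYP-D3(BJ)/def2-SVP in the gas phase. I note the shift: set against B3LYP-D3(BJ)/def2-SVP, M06-2X/6-31G(d)//B3LYP-D3(BJ)/def2-SVP raises the barrier, counted from the separated molecules, by 1.4 kcal/mol; both barriers are in electronic energy in the gas phase.

I keep the same functional name and change the basis set. Here the saddle point stands at a barrier that comes to 12.2 kcal/mol above the separated molecules, in electronic energy at M06-2X/6-311+G(d,p)//B3LYP-D3(BJ)/def2-SVP in the gas phase. Across the step I find a reaction energy of -36.6 kcal/mol between the separate, relaxed molecules of the two sides, in electronic energy at M06-2X/6-311+G(d,p)//B3LYP-D3(BJ)/def2-SVP in the gas phase. One entry remains, the shift: set against B3LYP-D3(BJ)/def2-SVP, M06-2X/6-311+G(d,p)//B3LYP-D3(BJ)/def2-SVP raises the barrier, counted from the separated molecules, by 3.4 kcal/mol; both barriers are in electronic energy in the gas phase.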